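`C=CC[N+:7](=[CH2:9])[O-:1].CO/[CH:2]=[CH:4]/C`

Two bonds have to be made: C9-C2 forms and O1-C4 forms. Nothing is broken outright. C9-N7 drops to a single bond, and C2-C4 drops to a single bond as well. That much can be read from `C=CC[N+:7](=[CH2:9])[O-:1].CO/[CH:2]=[CH:4]/C>>C=CC[N:7]1[CH2:9][C@@H:2](OC)[C@H:4](C)[O:1]1`. The three-atom unit C9, N7, O1 of `C=CC[N+](=C)[O-]` meets the two alkene carbons C2 and C4 of `C/[CH:4]=[CH:2]/OC`, C2 bearing the methoxy group and C4 the methyl group. The product `C=CCN1C[C@@H](OC)[C@H](C)O1` holds these five atoms in one ring. At the saddle point the reacting atoms form a ring of five atoms, and its shape is endo. Endo and exo go by the alkene's methyl group here, and not by its ether group.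

What has to be known before any height is quoted? From where is it counted, in which kind of energy, and with which method were the structures found? Here the convention is this: barriers are counted from the separated molecules; unless something else is named they are given in electronic energy, in the gas phase, at B3LYP-D3(BJ)/def2-SVP. Every other level is a single point on those optimised structures.

How high is the climb, then, and how firmly does the number stand once the level is exchanged? The geometry's own level yields a barrier of 13.9 kcal/mol in electronic energy above the separated molecules at B3LYP-D3(BJ)/def2-SVP in the gas phase. What do the other two basis sets with that functional give? One of them returns a barrier of 13.1 kcal/mol in electronic energy above the separated molecules at B3LYP-D3(BJ)/6-31G(d)//B3LYP-D3(BJ)/def2-SVP in the gas phase. With the other, the calculation finds a barrier of 19.0 kcal/mol in electronic energy above the separated molecules at B3LYP-D3(BJ)/def2-TZVP//B3LYP-D3(BJ)/def2-SVP in the gas phase. And the second functional? Its first entry is a barrier of 16.2 kcal/mol in electronic energy above the separated molecules at ωB97X-D/def2-SVP//B3LYP-D3(BJ)/def2-SVP in the gas phase. Its second entry is a barrier of 21.0 kcal/mol in electronic energy above the separated molecules at ωB97X-D/def2-TZVP//B3LYP-D3(BJ)/def2-SVP in the gas phase.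

A sceptic also asks what the ring closure returns. The geometry's own level has a -30.4 kcal/mol reaction energy in electronic energy between the separate, relaxed molecules of the two sides at B3LYP-D3(BJ)/def2-SVP in the gas phase. Next comes a -32.8 kcal/mol reaction energy in electronic energy between the separate, relaxed molecules of the two sides at B3LYP-D3(BJ)/6-31G(d)//B3LYP-D3(BJ)/def2-SVP in the gas phase. Then comes a -23.6 kcal/mol reaction energy in electronic energy between the separate, relaxed molecules of the two sides at B3LYP-D3(BJ)/def2-TZVP//B3LYP-D3(BJ)/def2-SVP in the gas phase. The second functional supplies a -36.9 kcal/mol reaction energy in electronic energy between the separate, relaxed molecules of the two sides at ωB97X-D/def2-SVP//B3LYP-D3(BJ)/def2-SVP in the gas phase. Its other entry is a -30.9 kcal/mol reaction energy in electronic energy between the separate, relaxed molecules of the two sides at ωB97X-D/def2-TZVP//B3LYP-D3(BJ)/def2-SVP in the gas phase.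

What remains is the distance of each barrier from the reference, level by level. Set against B3LYP-D3(BJ)/def2-SVP, B3LYP-D3(BJ)/6-31G(d)//B3LYP-D3(BJ)/def2-SVP moves the barrier, counted from the separated molecules, by 0.7 kcal/mol, which counts as about the same, both in electronic energy in the gas phase. Set against B3LYP-D3(BJ)/def2-SVP, B3LYP-D3(BJ)/def2-TZVP//B3LYP-D3(BJ)/def2-SVP raises the barrier, counted from the separated molecules, by 5.1 kcal/mol, both in electronic energy in the gas phase. Set against B3LYP-D3(BJ)/def2-SVP, ωB97X-D/def2-SVP//B3LYP-D3(BJ)/def2-SVP raises the barrier, counted from the separated molecules, by 2.4 kcal/mol, both in electronic energy in the gas phase. Set against B3LYP-D3(BJ)/def2-SVP, ωB97X-D/def2-TZVP//B3LYP-D3(BJ)/def2-SVP raises the barrier, counted from the separated molecules, by 7.1 kcal/mol, both in electronic energy in the gas phase.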